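The bonds we must account for stand in this reaction: `c1([c:2]([O-:7])nccc1)[C@](OCc1ccncc1)(C#CC1CC1)C(F)(F)F.C[CH2:8][Br:4]>>c1(CO[C@](c2cccn[c:2]2[O:7][CH2:8]C)(C(F)(F)F)C#CC2CC2)ccncc1.[Br-:4]`. O7-C8 forms and C8-Br4 breaks. O7 bears the formal negative charge of the substrate and sits on C2, a ring carbon next to the ring nitrogen. C8 is the methylene carbon of the bromoethane, bonded to Br4 and to a methyl group. In the products the ethyl group stands on O7 and bromide stands alone, while the carbon with the trifluoromethyl group keeps all four of its groups as drawn.

As drawn, the step is an SN2 attack on an alkyl halide by an aryloxide.

How high is the barrier of this step? Which kind of energy do we quote it in, and where does the count begin?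

Let us fix our terms: values are gas-phase electronic energy, measured from the isolated molecules, except where stated. Behind both geometries and energies stands OrbMol v2, which is a neural network potential. For this step the computation returns a barrier of 3.1 kcal/mol, in electronic energy, above the isolated molecules. The path was traced from a single starting conformer.

Now we go from the bare electronic energy to free energy. Its low modes are treated after Grimme: each vibration's entropy lies between that of a harmonic oscillator and that of a free rotor, the softer the vibration the closer to the rotor, while zero-point energy and enthalpy stay harmonic. Free energy (low modes after Grimme, 298 K, 1 atm) in place of electronic energy lifts the barrier measured from the separated molecules by 13.9 kcal/mol. That leaves us with a barrier of 17.0 kcal/mol, in free energy, above the separate molecules.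

Two partners give us two zeros on the board: the molecules apart, and the two partners lying in contact. What does the second zero give? It carries a barrier of 15.3 kcal/mol, in electronic energy, above the complex of both partners. From the complex of both partners the electronic barrier is 12.2 kcal/mol higher than from the separate molecules. Beside it we write a barrier of 15.7 kcal/mol, in free energy, above the two partners' complex. The potential approximates ωB97M-V/def2-TZVPD.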